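Which bonds have to be made and broken in `[F:2][C:7][F:8].Fc1ccccc1[C:6]#[C:1]C(F)(F)F>>Fc1ccccc1[C:6]1=[C:1](C(F)(F)F)[C@:7]1([F:2])[F:8]`? Two bonds have to be made, C7-C6 and C7-C1, and both end on C7. C6-C1 is drawn triple on the left and double on the right. The step drawn here, read from left to right, is an addition of a singlet carbene to an alkyne (a cyclopropene forms).

What does C7 start as? It is the central atom of difluorocarbene, a neutral carbon with two single bonds, to F2 and to F8, and no other substituent. Its two new partners are C6 and C1, the two ends of one triple bond.

What does the alkyne bring? C6 and C1 are its two triple-bonded carbons, and neither carries hydrogen. C6 bears a benzene ring with a fluorine on the ring carbon next to the point of attachment. C1 bears the trifluoromethyl group.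

What is new in the product? A three-membered ring of C6, C1 and C7 closes through C7-C6 and C7-C1, and its C6-C1 bond is a double bond. C7, now a ring carbon, has four single bonds and bears F2 and F8 as a geminal pair.

The geometries come from B3LYP-D3(BJ)/def2-SVP; the barriers, electronic energies in the gas phase, count from the separated molecules. 10.1 kcal/mol at B3LYP/def2-SVP, 5.7 kcal/mol at B3LYP-D3(BJ)/def2-SVP: this step's barrier moves by -4.4 kcal/mol between the two. Of its class 82 steps are computed alike: for them that move has a median of -4.4 kcal/mol, and eight of ten lie between -5.2 kcal/mol and -3.6 kcal/mol: this step lies inside that span. What carries over to a next step computed alike is the barrier at B3LYP/def2-SVP plus the class's median, with an allowance of 0.8 kcal/mol, as an estimate of the barrier at B3LYP-D3(BJ)/def2-SVP: eight of ten or more of the counted steps lay inside. This step itself: 10.1 kcal/mol at B3LYP/def2-SVP against 5.7 kcal/mol at B3LYP-D3(BJ)/def2-SVP, 4.4 kcal/mol apart; with the median added 5.7 kcal/mol, 0.0 kcal/mol apart: within the allowance. This step is one of the 82 steps counted.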